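How do the bonds change in `CC(C)(C)O[C:7]1=[C:6](C(F)(F)F)[CH2:9][N:3]=[N:4][CH2:2]1>>CC(C)(C)O[C:7]([C:6](C(F)(F)F)=[CH2:9])=[CH2:2].[N:3]#[N:4]`, and how does the barrier of this step differ from one calculation to another?

Two bonds have to break, C9-N3 and C2-N4, and three have to gain order: C9-C6, C7-C2 and N4-N3. The step drawn here, read from left to right, is a retro-Diels-Alder loss of dinitrogen from a 3,6-dihydropyridazine to a diene. Start with the reactant, `CC(C)(C)O[C:7]1=[C:6](C(F)(F)F)[CH2:9][N:3]=[N:4][CH2:2]1`. It is a six-membered ring, and going round it you meet C7, C6, C9, N3, N4 and C2. The ring holds two double bonds, C6-C7 between two carbons and N4-N3 between the two nitrogens. C9 and C2 are methylene carbons: C9 stands between C6 and N3, and C2 stands between N4 and C7. C6 bears the trifluoromethyl group. C7 bears the tert-butoxy group through its oxygen. These two groups stand on neighbouring ring carbons, and neither has a bond that changes. C6 and C7 carry no hydrogen, and the four hydrogens on C9 and C2 stay in place.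

Breaking C9-N3 and C2-N4 opens the ring at both nitrogens, and N3 and N4 leave as one molecule, dinitrogen, `[N:3]#[N:4]`. In it, N4-N3 rises to a triple bond. On the carbon side, C9-C6 rises to a double bond, C7-C2 rises to a double bond, and C6-C7 drops to a single bond. What remains is the open-chain diene `[CH2:2]=[C:7](OC(C)(C)C)[C:6](=[CH2:9])C(F)(F)F`, with C9 and C2 as its two methylene ends, the trifluoromethyl group on C6 and the tert-butoxy group on C7.

The geometries come from B3LYP-D3(BJ)/def2-SVP; the barriers, electronic energies in the gas phase, count from the reactant at its lowest located minimum. From B3LYP-D3(BJ)/def2-SVP to B3LYP-D3(BJ)/def2-TZVP this step's barrier goes from 9.9 kcal/mol to 8.4 kcal/mol: by -1.5 kcal/mol. Eight of ten of the 326 steps of its class computed alike show a move between -2.0 kcal/mol and -1.2 kcal/mol, with a median of -1.7 kcal/mol: this step lies inside that span. What to allow for on a next step of this class computed alike: 0.5 kcal/mol around the barrier at B3LYP-D3(BJ)/def2-SVP with the class's median added, as in eight of ten or more of these steps. Tried on this step: 8.2 kcal/mol expected, 8.4 kcal/mol found at B3LYP-D3(BJ)/def2-TZVP: off by 0.2 kcal/mol, inside the allowance.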